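Bonds to track in `C=[C:6]1[C:8](=O)[C:2](C)(C)[C:4]1(C)C>>C[C:2](C)=[C:4](C)C.C=[C:6]=[C:8]=O`: C2-C8, C4-C6, C2-C4 and C8-C6. A class here gathers steps in which the same bonds change; in this step two carbon-carbon bonds break and two carbon-carbon single bonds become double bonds; its fellow members are steps that start from one molecule, from two public data sets, recomputed here. Membership goes by the changing bonds and by which of them share an atom, not by what else the molecule bears; the largest member has 10 non-hydrogen atoms.

Now the drawing, for my own later use. The reactant is a cyclobutanone: a four-membered carbocycle running C2, C4, C6, C8 and back to C2, with every ring bond a single bond as drawn. C8 is the carbonyl carbon, double-bonded to its oxygen, with C2 and C6 as ring neighbours. C6 carries an exocyclic methylene group on a double bond, with C4 and C8 as ring neighbours. C2 and C4 are adjacent quaternary ring carbons, each bearing two methyl groups. Hydrogen sits only on those four methyl groups and on the methylene end.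

C2-C8 breaks. C4-C6 breaks. These two are opposite bonds of the ring and share no atom; each joins a quaternary carbon to a carbon that carries a double bond. C2-C4 rises to a double bond, and C8-C6 rises to a double bond; these are the other two ring bonds, again opposite each other. At the saddle point the reacting atoms C2, C4, C6 and C8 form a ring of four atoms.

One molecule goes in and two come out. One is a tetramethyl-substituted alkene, with C2 and C4 doubly bonded and two methyl groups on each. The other is a ketene with a methylene end: C6 is now double-bonded to both the methylene carbon and C8, and C8 bears only C6 and the oxygen, giving a straight run of three cumulated double bonds.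

The geometries come from B3LYP-D3(BJ)/def2-SVP; the barriers, electronic energies in the gas phase, count from the minimum at the reactant end of the path. At B3LYP-D3(BJ)/def2-SVP this step's barrier is 55.1 kcal/mol, at ωB97M-V/def2-TZVP 60.0 kcal/mol: a move by +4.9 kcal/mol. Of its class 67 steps are computed alike: for them that move has a median of +4.6 kcal/mol, and eight of ten lie between +2.3 kcal/mol and +6.7 kcal/mol: this step lies inside that span. For a next step of this class computed alike: add the class's median to the barrier at B3LYP-D3(BJ)/def2-SVP and allow for 2.3 kcal/mol: in eight of ten or more of these steps the sum lay that near the barrier at ωB97M-V/def2-TZVP. If nothing is added, this step's barrier at B3LYP-D3(BJ)/def2-SVP is 4.9 kcal/mol off the one at ωB97M-V/def2-TZVP; adding the median gives 59.7 kcal/mol and leaves 0.3 kcal/mol: within the allowance. This step is itself among the 67 steps counted.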